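The forecaster thought at once of a sigmatropic shift in an allyl vinyl ether. I follow that thought and check it on the drawing. Here is what I start from: `CNC(=O)[C@@H:7]([CH:9]=[CH2:5])[O:1][C:8](C)=[CH2:3]`. Here is where I must arrive: `CNC(=O)/[CH:7]=[CH:9]\[CH2:5][CH2:3][C:8](C)=[O:1]`. I go round the reacting atoms one at a time. O1 is bonded to C7 and to C8. C8 carries a methyl group and a double bond to C3. C7 carries the amide group and the vinyl group made of C9 and C5. O1-C7 breaks. C3-C5 forms. C8-O1 rises to a double bond, and the oxygen ends as a ketone. C7-C9 rises to a double bond next to the amide. C3-C8 drops to a single bond. C9-C5 drops to a single bond. The reacting atoms form a ring of six atoms at the transition state, and the path I am asked about is the boat.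

Now the forecast, before I look at any number. The forecaster reasoned that the methyl group on C8 would ease the climb somewhat. It reasoned that the amide group on C7 should steady whatever builds up at that carbon as its bond to oxygen stretches. The forecaster expected the boat to cost something over the chair. It expected a further penalty for pinning the two chains into a ring. From these four considerations the forecaster guessed its barrier. For the geometry, the forecaster expected the forming bond to be still long at the saddle point. It expected the breaking bond to be clearly stretched from its normal length. The forecaster judged both bonds to be about midway, so it should be a central transition state.

I commit to that and move on to the calculation. Geometry comes before energy. I take the new carbon-carbon contact as my opening question. The optimised saddle point has a C3-C5 distance of 2.54 Å at the transition state. The forecast of 2.28 Å for C3-C5 came out 0.26 Å too short. For scale, the finished bond shows a C3-C5 distance of 1.55 Å at the product end of the path.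

Next the ether bond. It starts from an O1-C7 distance of 1.43 Å at the reactant end of the path. At the saddle point I find an O1-C7 distance of 1.95 Å at the transition state. On this length, the forecast of 1.98 Å for O1-C7 came out 0.03 Å too long, which counts as a hit.

Distances are one measure. How far has each bond come in bond order? One convention is needed here: by bond order is meant the Wiberg bond order in the IAO basis, by charge the IAO charge, at B3LYP-D3(BJ)/def2-SVP. In the calculation, C3-C5 stands at 23% of its change in bond order at the transition state. For the other bond, O1-C7 stands at 56% of its change in bond order. I put the two side by side: on average the two forming and breaking bonds stand at 40% of their change in bond order. Where does that place the saddle point along the path? The blind forecast that the transition state would be central does not hold: the transition state is early.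

Only the height is left. I fix the convention once: the level is ωB97X-D/def2-TZVP//B3LYP-D3(BJ)/def2-SVP in the gas phase and the energies are given in free energy (harmonic, 1 atm), unless something else is named; a barrier is counted from the reactant at its lowest located minimum. What lies at the end of the path comes before the climb. The step has a reaction energy in free energy (harmonic, 1 atm) between the separate, relaxed molecules of the two sides at ωB97X-D/def2-TZVP//B3LYP-D3(BJ)/def2-SVP in the gas phase that comes to -22.5 kcal/mol. Then the climb itself. The boat path has a barrier in free energy (harmonic, 1 atm) above the reactant at its lowest located minimum at ωB97X-D/def2-TZVP//B3LYP-D3(BJ)/def2-SVP in the gas phase that comes to 35.3 kcal/mol. As for the height, the blind forecast of 31.0 kcal/mol for the barrier in free energy (harmonic, 1 atm) above the reactant at its lowest located minimum at ωB97X-D/def2-TZVP//B3LYP-D3(BJ)/def2-SVP in the gas phase came out 4.3 kcal/mol too low.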